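The structures as drawn, `Br[C@H:3]1[CH:7]=[CH:2][O:4]1>>Br/[CH:3]=[CH:7]/[CH:2]=[O:4]`, place a bromine atom on C3, the ring carbon that also holds O4, while C7 and C2 each carry one hydrogen. As drawn, from left to right, this step is a four-electron ring opening of a 2H-oxete. The ring of the reactant has four atoms: C3, C7, C2 and O4. Read from the two sides, O4-C3 breaks, O4-C2 rises to a double bond, C7-C3 rises to a double bond and C2-C7 drops to a single bond. The bromine atom stays on C3 on both sides of the arrow.

Several questions stay open, and two terms need fixing first. By bond order is meant the Wiberg bond order in the IAO basis, by charge the IAO charge, at B3LYP-D3(BJ)/def2-SVP. How far has O4-C3 stretched at the transition state? How far has each of the four bonds travelled there? Does charge collect on either end of the breaking bond, with the bromine next to one of them? Where between reactant and product does the saddle point lie, how high is it, and where does the step end?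

Take the breaking bond. The optimised structures have O4-C3 measuring 1.46 Å at the reactant end of the path and O4-C3 measuring 1.94 Å at the transition state. The saddle point shows an O4-C3 bond order of 0.53. O4-C3 has covered 47% of the way to its product bond order. The three remaining bonds stand at an O4-C2 bond order of 1.38, a C7-C3 bond order of 1.26 and a C2-C7 bond order of 1.48.

On the charge question, the calculation places a charge of -0.36 e on O4 at the reactant end of the path and a charge of -0.40 e on O4 at the transition state. Beside these stand a charge of 0.07 e on C3 at the reactant end of the path and a charge of 0.00 e on C3 at the transition state.

As for the position along the path, the transition state is central, and the path has a single stage.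

That leaves the energies. Energies are given in electronic energy at ωB97M-V/def2-TZVP//B3LYP-D3(BJ)/def2-SVP in the gas phase, unless something else is named, and a barrier is counted from the reactant at its lowest located minimum. Reaching the saddle point takes a barrier in electronic energy above the reactant at its lowest located minimum at ωB97M-V/def2-TZVP//B3LYP-D3(BJ)/def2-SVP in the gas phase that comes to 23.3 kcal/mol. The step ends at a reaction energy of -25.2 kcal/mol in electronic energy between the separate, relaxed molecules of the two sides at ωB97M-V/def2-TZVP//B3LYP-D3(BJ)/def2-SVP in the gas phase.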